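`Clc1ccccc1/[CH:5]=[CH:6]\[O:2][CH2:8][C:9]#[CH:1]`

Start with what you can read off the drawing. A benzene ring sits on C5, and that ring bears a chlorine right next to its point of attachment. C5 is double-bonded to C6, and C6 carries the ether oxygen O2. O2 is joined to the methylene carbon C8, and C8 is joined to the alkyne carbon C9, whose triple bond runs out to the terminal carbon C1. Here is the reaction as drawn: `Clc1ccccc1/[CH:5]=[CH:6]\[O:2][CH2:8][C:9]#[CH:1]>>Clc1ccccc1[C@H:5]([CH:1]=[C:9]=[CH2:8])[CH:6]=[O:2]`.

As drawn, from left to right, this step is a propargyl Claisen-type [3,3]-sigmatropic rearrangement to an allene.

What has to change? C5-C1 forms and O2-C8 breaks. On the way, C6-O2 rises to a double bond and C5-C6 drops to a single bond. C8-C9 rises to a double bond and C9-C1 drops to a double bond. Now follow the atoms round from C5 through C6, O2, C8 and C9 to C1, and you see that the reacting atoms form a ring of six atoms at the transition state.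

What would you expect from these structures alone? The forecaster reasoned that the linear alkyne end C1 must bend toward C5, and that this would add to the barrier. It also expected the ring on C5 to lose its conjugation with the double bond, which should add a little more. For the driving force, the forecaster argued that gaining a carbon-oxygen pi bond and a carbon-carbon sigma bond should pay well. It expected the allene and the lost conjugation to take part of that gain back. The forecaster concluded with one figure for the barrier and one for the reaction energy.

Time to put energies on this. Barriers are counted from the reactant at its lowest located minimum; unless something else is named they are given in electronic energy, in the gas phase, at ωB97M-V/def2-TZVP//B3LYP-D3(BJ)/def2-SVP.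

How high is the saddle point, then? The calculation arrives at a barrier of 31.7 kcal/mol in electronic energy above the reactant at its lowest located minimum at ωB97M-V/def2-TZVP//B3LYP-D3(BJ)/def2-SVP in the gas phase. The blind forecast of 31.0 kcal/mol for the barrier in electronic energy above the reactant at its lowest located minimum at ωB97M-V/def2-TZVP//B3LYP-D3(BJ)/def2-SVP in the gas phase was 0.7 kcal/mol too low, which counts as a hit.

That bare electronic energy is your starting point, so now walk through the other kinds. Zero-point energy is the energy of vibration that a molecule keeps even in its lowest state. With that term included, the step shows a barrier of 29.7 kcal/mol in electronic energy with zero-point energy above the reactant at its lowest located minimum at ωB97M-V/def2-TZVP//B3LYP-D3(BJ)/def2-SVP in the gas phase. Next comes enthalpy, where you find a barrier of 29.3 kcal/mol in enthalpy above the reactant at its lowest located minimum at ωB97M-V/def2-TZVP//B3LYP-D3(BJ)/def2-SVP in the gas phase. And free energy? The harmonic treatment yields a barrier of 31.8 kcal/mol in free energy (harmonic, 1 atm) above the reactant at its lowest located minimum at ωB97M-V/def2-TZVP//B3LYP-D3(BJ)/def2-SVP in the gas phase. Treating the low modes after Grimme brings a barrier of 30.8 kcal/mol in free energy (low modes after Grimme, 1 atm) above the reactant at its lowest located minimum at ωB97M-V/def2-TZVP//B3LYP-D3(BJ)/def2-SVP in the gas phase. The standard state comes last: the harmonic form gives a barrier of 31.8 kcal/mol in free energy (harmonic, 1 M) above the reactant at its lowest located minimum at ωB97M-V/def2-TZVP//B3LYP-D3(BJ)/def2-SVP in the gas phase, and the form after Grimme gives a barrier of 30.8 kcal/mol in free energy (low modes after Grimme, 1 M) above the reactant at its lowest located minimum at ωB97M-V/def2-TZVP//B3LYP-D3(BJ)/def2-SVP in the gas phase.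

Where does the step lead? The path has a -19.4 kcal/mol reaction energy in electronic energy between the minima at the two ends of the path at B3LYP-D3(BJ)/def2-SVP in the gas phase. It also has a -19.4 kcal/mol reaction energy in electronic energy between the minima at the two ends of the path at ωB97M-V/def2-TZVP//B3LYP-D3(BJ)/def2-SVP in the gas phase. The two sides show a -20.9 kcal/mol reaction energy in electronic energy between the separate, relaxed molecules of the two sides at ωB97M-V/def2-TZVP//B3LYP-D3(BJ)/def2-SVP in the gas phase. The blind forecast of -13.0 kcal/mol for the reaction energy in electronic energy between the separate, relaxed molecules of the two sides at ωB97M-V/def2-TZVP//B3LYP-D3(BJ)/def2-SVP in the gas phase was 7.9 kcal/mol too high.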